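The bonds to make and break can be read off the atom labels in the drawing: `C[C:4](=[CH2:2])[CH-:6][N+:3](c1ccc(Br)cc1)=[CH2:1]>>C[C:4]1=[CH:6][N:3](c2ccc(Br)cc2)[CH2:1][CH2:2]1`. As drawn, from left to right, this step is a 1,5-electrocyclisation of a C-vinyl azomethine ylide. C1-C2 is the one bond that has to be made, and no bond has to be broken outright.

The left side is an open-chain molecule with two formal charges. N3 has the plus charge, a double bond to C1 and a para-bromophenyl group, and it is joined to C6. C6 has the minus charge and one hydrogen, and it is joined to C4. C4 carries a methyl group and a double bond to C2. C1 and C2 are methylene ends, one at each end of the five-atom chain C1, N3, C6, C4, C2.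

The right side is a neutral five-membered ring with one nitrogen, made up of N3, C1, C2, C4 and C6. The new bond C1-C2 joins the two methylene ends. N3-C1 drops to a single bond, and C4-C2 drops to a single bond. C6-C4 rises to a double bond, with the methyl group on C4 and one hydrogen on C6. The formal charges on N3 and C6 are gone.

All energies are electronic energies in the gas phase; the geometries come from B3LYP-D3(BJ)/def2-SVP and stay the same at both levels; each reaction energy is taken between the reactant and the product, each at its lowest located minimum. For this step the calculation gives a reaction energy of -48.1 kcal/mol at M06-2X/def2-TZVP and of -50.1 kcal/mol at ωB97M-V/def2-TZVP; that is a shift of -2.0 kcal/mol. In this class, with 124 steps counted, the shift has its median at -3.5 kcal/mol; -4.4 kcal/mol to -2.1 kcal/mol holds eight of ten; this step, one of those counted, lies over that span. Given a further step of the class, the estimate of the reaction energy at ωB97M-V/def2-TZVP is the value at M06-2X/def2-TZVP less 3.5 kcal/mol, with a margin of 1.4 kcal/mol, as far as that span reaches from the median; that margin is on the change of level alone. Worked on this step, -48.1 kcal/mol less 3.5 kcal/mol makes -51.6 kcal/mol; the calculation at ωB97M-V/def2-TZVP has -50.1 kcal/mol, a gap of 1.5 kcal/mol, outside the margin.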